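`O=[S@:3]1[CH2:6][CH:9]=[CH:5][C@@H:1](c2ccc(C(F)(F)F)cc2)[O:8]1`

This case concerns a six-membered ring that holds sulfur and oxygen side by side. C1 is a ring carbon bearing one hydrogen and a phenyl ring, and that phenyl ring carries a trifluoromethyl group para to C1. C1 is also bonded to the ring oxygen O8, and O8 is bonded to the ring sulfur S3. S3 bears a second oxygen outside the ring, doubly bonded as drawn, and its other ring neighbour is C6, a methylene carbon. C6 is joined to C9, C9 is doubly bonded to C5, and C5 is bonded to C1 to complete the ring. The reaction as drawn is `O=[S@:3]1[CH2:6][CH:9]=[CH:5][C@@H:1](c2ccc(C(F)(F)F)cc2)[O:8]1>>O=[S:3]=[O:8].FC(F)(F)c1ccc(/[CH:1]=[CH:5]/[CH:9]=[CH2:6])cc1`.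

Reading the two sides against each other, S3 leaves with both of its oxygens, the one outside the ring and O8, as sulfur dioxide, `O=[S:3]=[O:8]`. The four carbons C1, C5, C9 and C6 stay in one chain, and that chain is the diene `[CH2:6]=[CH:9]/[CH:5]=[CH:1]/c1ccc(C(F)(F)F)cc1`, with the aryl group on C1 at one end and the methylene carbon C6 at the other. The chain is released from sulfur and oxygen at both ends: C6-S3 breaks at one end and C1-O8 breaks at the other. Inside the chain, C9-C5 drops to a single bond, while C6-C9 and C5-C1 each rise to a double bond. O8-S3 rises to a double bond as well. At the transition state the reacting atoms form a ring of six atoms, and the shape is endo. What the drawings leave open is the height of the barrier for this step.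

No structure was relaxed in a solvent: each number there rests on single points at the gas-phase geometries and is set against the gas phase; energies are electronic, at B3LYP-D3(BJ)/def2-SVP, the barrier counted from the minimum at the reactant end of the path; 0.5 kcal/mol or less counts as about the same. The calculation gives this step a barrier of 16.9 kcal/mol in the gas phase. For acetonitrile, the conductor-like model lowers the barrier by 0.7 kcal/mol; SMD lowers it by 0.4 kcal/mol: the second counts as about the same as in the gas phase. For toluene, the conductor-like model lowers the barrier by 0.4 kcal/mol; SMD lowers it by 0.2 kcal/mol: both count as about the same as in the gas phase. Acetonitrile and toluene leave the barrier about where the other does, 0.3 kcal/mol apart, both in the conductor-like model. Charges are IAO charges. The labelled atoms are, as drawn, the ring carbons C1, C5, C9 and C6, the ring sulfur S3 and the ring oxygen O8; at them C6-S3 and C1-O8 break, C6-C9, C5-C1 and O8-S3 each rise to a double bond, and C9-C5 drops to a single bond. At the transition state the labelled atoms bear about as much charge, signs aside, as at the reactant end of the path. Of every 100 steps computed alike whose labelled atoms bear about as much charge, signs aside, at the transition state, acetonitrile in the conductor-like model lowers the barrier in 46, leaves it about the same in 36 and raises it in 18: this step is one of the 46 with the lower barrier; in SMD acetonitrile leaves this step's barrier about the same.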